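`c1ccc(C[C@H:7]2[CH:8]=[CH:3][CH2:2]2)cc1>>c1ccc(C/[CH:7]=[CH:8]/[CH:3]=[CH2:2])cc1`

`Fc1c(F)c(F)c([C@@H:7]2[CH:8]=[CH:3][CH2:2]2)c(F)c1F>>Fc1c(F)c(F)c(/[CH:7]=[CH:8]/[CH:3]=[CH2:2])c(F)c1F`

Each of the two reactions drawn here, read from left to right, is an electrocyclic ring opening of a cyclobutene.

What stays the same in both reactions is the core: a four-membered carbon ring with one double bond and one substituent on a saturated ring carbon. Around the ring the atoms run C7, C8, C3, C2, with C7 the substituted carbon, C8 and C3 the doubly bonded pair, and C2 an unsubstituted methylene. C7-C2, the ring bond opposite the double bond, breaks, and the ring opens to a chain. No bond forms between atoms that were unbonded in the reactant. In the same step C8-C3 drops to a single bond, while C7-C8 and C3-C2 each rise to a double bond.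

The one group that is changed is the substituent on C7, an atom of the breaking bond itself. The benzyl member carries a benzyl group there: a methylene bonded to C7, with an unsubstituted phenyl ring on that methylene. The pentafluorophenyl member carries a pentafluorophenyl group: its six-membered ring is bonded directly to C7, with fluorine on all five remaining ring carbons. The products are open-chain conjugated dienes with a terminal methylene at C2 and the C7-C8 double bond drawn trans; the benzyl member gives the diene with the benzyl group on C7, the pentafluorophenyl member the diene with the pentafluorophenyl group on C7.

Which barrier is the lower is said only for gaps over 1.0 kcal/mol; either member's barrier starts from the reactant at its lowest located minimum; the kind of energy and the medium stay the same throughout: electronic energy, in the gas phase; both levels are asked on one set of geometries, optimised at B3LYP-D3(BJ)/def2-SVP. At B3LYP/def2-SVP, the benzyl member has a barrier of 34.4 kcal/mol and the pentafluorophenyl member one of 28.1 kcal/mol; between the two lies a gap of 6.3 kcal/mol, the pentafluorophenyl member being the lower. At B3LYP-D3(BJ)/def2-SVP the barrier is 33.4 kcal/mol for the benzyl member and 28.2 kcal/mol for the pentafluorophenyl member, a gap of 5.2 kcal/mol with the pentafluorophenyl member as the lower. With the change of level the benzyl member's barrier moves by -1.0 kcal/mol and the pentafluorophenyl member's by +0.1 kcal/mol; taken as the pentafluorophenyl member's barrier less the benzyl member's, the gap is -6.3 kcal/mol at B3LYP/def2-SVP and -5.2 kcal/mol at B3LYP-D3(BJ)/def2-SVP, a move of 1.1 kcal/mol. Over 177 counted pairs, made of 120 reactions of this class, the sizes of the moves have these medians: 0.7 kcal/mol for a barrier, 0.1 kcal/mol for a gap; for eight of ten gaps the move is 0.8 kcal/mol or less; among the 113 pairs with a called gap at B3LYP/def2-SVP the order is the same at B3LYP-D3(BJ)/def2-SVP for 107, the other way round for none and too close to call for 6; this pair is among those counted. When a further pair of the class is taken up, the estimate of the gap at B3LYP-D3(BJ)/def2-SVP is the gap at B3LYP/def2-SVP, to within 0.8 kcal/mol in eight cases of ten; a single barrier is another matter: its median move, 0.7 kcal/mol, is at least twice the gap's, 0.1 kcal/mol; how true either level is lies outside these numbers. This pair's gap moves by 1.1 kcal/mol, beyond the 0.8 kcal/mol that eight of ten keep; the pair's order holds: the pentafluorophenyl member has the lower barrier at B3LYP/def2-SVP and at B3LYP-D3(BJ)/def2-SVP.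

How often such an estimate holds was counted on some computed cases of the class; for further cases it may hold less often.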